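`CO/[CH:1]=[CH:8]\[CH:2]=[CH2:6].C[C:5]#[C:9]C#N>>CO[C@H:1]1[CH:8]=[CH:2][CH2:6][C:5](C)=[C:9]1C#N`

`CC(=O)O/[CH:1]=[CH:8]\[CH:2]=[CH2:6].C[C:5]#[C:9]C#N>>CC(=O)O[C@@H:1]1[CH:8]=[CH:2][CH2:6][C:5](C)=[C:9]1C#N`

The two reactions shown share their class: either one, taken from left to right as drawn, is a Diels-Alder reaction with an alkyne as the dienophile.

One swap between the two structures: the methoxy group on C1 of the methoxy member is an acetoxy group on C1 of the acetoxy member. Left-hand side of each member: two molecules. One is an open chain of four carbons, C6, C2, C8 and C1, with double bonds C6-C2 and C8-C1 and the varied group on the end carbon C1. The other is the same alkyne in both members, with the triple bond C5-C9, a methyl group on C5 and a cyano group on C9. Right-hand side of each member: one molecule, with a six-membered ring of C1, C8, C2, C6, C5 and C9. Two new bonds stand there: C6-C5 and C1-C9. C2-C8 rises to a double bond. C6-C2 drops to a single bond, and so does C8-C1. The triple bond C5-C9 is gone, and a double bond joins those two atoms. The varied group sits directly on C1 on both sides, attached through its oxygen. On the left, C1 is the chain end; on the right, it is the ring carbon between C8 and C9. So the group stands on an atom whose bonds change.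

The same structures, optimised at B3LYP-D3(BJ)/def2-SVP, are used for both kinds of energy, and the harmonic frequencies come from that level; the four reaction energies are computed at B3LYP-D3(BJ)/def2-SVP for the gas phase; for both members the reaction energy is taken between the separate, relaxed molecules of the two sides, right-hand side less left-hand side; two reaction energies within 1.0 kcal/mol of each other are too close to call; otherwise the more negative one is named as the lower; in the free energies the temperature is 298.15 K and each molecule is an ideal gas at 1 atm; two molecules end as one in both reactions: translation and rotation are given up for vibration, a loss of entropy that the free energy counts and the electronic energy does not.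

In electronic energy, -57.0 kcal/mol is computed as the reaction energy of the methoxy member, -60.5 kcal/mol as that of the acetoxy member: a difference of 3.5 kcal/mol, and the acetoxy member lies lower.

In free energy the methoxy member shows a reaction energy of -39.1 kcal/mol, the acetoxy member one of -43.2 kcal/mol, so that the acetoxy member lies 4.1 kcal/mol lower.

The acetoxy member's reaction energy less the methoxy member's equals the energy of an exchange on paper, in which the acetoxy member's reaction runs forwards and the methoxy member's backwards.

As the kind of energy changes, the methoxy member's reaction energy shifts by +17.9 kcal/mol, the acetoxy member's by +17.3 kcal/mol; the difference was -3.5 kcal/mol and becomes -4.1 kcal/mol: a change of 0.6 kcal/mol.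

Within the class (112 counted pairs from 157 reactions), a reaction energy shifts by 16.8 kcal/mol in the median, a difference by 0.4 kcal/mol (sizes only); eight in ten differences change by 0.7 kcal/mol at most; 92 pairs can be ranked in electronic energy, and in free energy the ranking is unchanged in 90, reversed in none and lost, as too close, in 2; this pair is one of the pairs counted for the class.

If a further pair from the class is to be judged, take the difference in free energy to be its value in electronic energy: within 0.7 kcal/mol of that value eight times out of ten; of the 92 ranked pairs the ranking survives in 90; a difference changes by 0.4 kcal/mol in the median, a reaction energy on its own shifts by 16.8 kcal/mol: at least twice as much; the accuracy of the harmonic treatment is not what these counts test.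

This pair's own difference changes by 0.6 kcal/mol between the two settings, within the rule's 0.7 kcal/mol; in electronic energy as in free energy, the lower reaction energy belongs to the acetoxy member.

How often such an estimate holds was counted on some computed cases of the class; for further cases it may hold less often.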